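We put the step on the board: `Fc1c(F)c(F)c([C:3](/[CH:2]=[CH:8]\[CH3:1])=[O:4])c(F)c1F>>Fc1c(F)c(F)c(/[C:3](=[CH:2]/[CH:8]=[CH2:1])[OH:4])c(F)c1F`. C3 carries the pentafluorophenyl ring and the carbonyl oxygen O4, and it is joined to the chain of C2, C8 and C1. C1 is a methyl carbon, and H1 is one of its hydrogens. The methyl group stands cis to the carbonyl group across the double bond C8-C2. On the right-hand side, the former H1 sits on O4, and C3 bears a hydroxyl group.

As drawn, from left to right, this step is a [1,5] sigmatropic shift of hydrogen from a methyl group, cis to the carbonyl group, to the oxygen of an enone or enal, giving a dienol.

Reading the two sides against each other, H1-O4 forms and H1-C1 breaks. C1-C8 rises to a double bond and C2-C3 rises to a double bond, while C8-C2 drops to a single bond and C3-O4 drops to a single bond.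

What should this climb cost? The forecaster reasoned that the cis methyl group could reach the oxygen with no prior rotation. It reasoned that the price should come from stretching the carbon-hydrogen bond while the oxygen-hydrogen bond would be only partly formed. The forecaster expected the oxygen end to lower the barrier somewhat, since the forming hydroxyl bond should be strong. The pentafluorophenyl group would make the oxygen slightly less basic, and the forecaster judged its net effect on the barrier to be small. The forecaster reasoned that trading the carbon-oxygen double bond for a carbon-carbon double bond and a hydroxyl group should cost energy. It expected the extended conjugation of the new diene to pull a little of that back. The forecaster concluded that the step should be moderately endothermic.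

Now we want an energy, and the convention comes first: unless something else is named, barriers are counted from the reactant at its lowest located minimum and given in electronic energy, in the gas phase, at ωB97M-V/def2-TZVP//B3LYP-D3(BJ)/def2-SVP. In the calculation, the climb to the saddle point comes out as a 30.9 kcal/mol barrier in electronic energy above the reactant at its lowest located minimum at ωB97M-V/def2-TZVP//B3LYP-D3(BJ)/def2-SVP in the gas phase. The blind forecast of 33.0 kcal/mol for the barrier in electronic energy above the reactant at its lowest located minimum at ωB97M-V/def2-TZVP//B3LYP-D3(BJ)/def2-SVP in the gas phase turned out 2.1 kcal/mol too high.

Let us walk through the other kinds of energy for this same saddle point. Zero-point energy is the vibrational energy that a molecule keeps even at absolute zero. Once that term is counted, the calculation gives a 28.2 kcal/mol barrier in electronic energy with zero-point energy above the reactant at its lowest located minimum at ωB97M-V/def2-TZVP//B3LYP-D3(BJ)/def2-SVP in the gas phase. Enthalpy is our next stop, and there we have a 27.4 kcal/mol barrier in enthalpy above the reactant at its lowest located minimum at ωB97M-V/def2-TZVP//B3LYP-D3(BJ)/def2-SVP in the gas phase. Free energy comes next, and the harmonic treatment gives a 30.0 kcal/mol barrier in free energy (harmonic, 1 atm) above the reactant at its lowest located minimum at ωB97M-V/def2-TZVP//B3LYP-D3(BJ)/def2-SVP in the gas phase. The low modes treated after Grimme give a 29.3 kcal/mol barrier in free energy (low modes after Grimme, 1 atm) above the reactant at its lowest located minimum at ωB97M-V/def2-TZVP//B3LYP-D3(BJ)/def2-SVP in the gas phase. The standard state is our last item, and the harmonic treatment there gives a 30.0 kcal/mol barrier in free energy (harmonic, 1 M) above the reactant at its lowest located minimum at ωB97M-V/def2-TZVP//B3LYP-D3(BJ)/def2-SVP in the gas phase. Its partner with the low modes after Grimme is a 29.3 kcal/mol barrier in free energy (low modes after Grimme, 1 M) above the reactant at its lowest located minimum at ωB97M-V/def2-TZVP//B3LYP-D3(BJ)/def2-SVP in the gas phase.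

Where does the step lead? We end at the dienol `C=C/C=C(\O)c1c(F)c(F)c(F)c(F)c1F`. The step has a reaction energy that comes to 9.8 kcal/mol in electronic energy between the minima at the two ends of the path at B3LYP-D3(BJ)/def2-SVP in the gas phase. It also has a reaction energy that comes to 9.6 kcal/mol in electronic energy between the minima at the two ends of the path at ωB97M-V/def2-TZVP//B3LYP-D3(BJ)/def2-SVP in the gas phase. The calculation adds a reaction energy that comes to 8.9 kcal/mol in electronic energy between the reactant and the product, each at its lowest located minimum at ωB97M-V/def2-TZVP//B3LYP-D3(BJ)/def2-SVP in the gas phase. The blind forecast of 10.0 kcal/mol for the reaction energy in electronic energy between the reactant and the product, each at its lowest located minimum at ωB97M-V/def2-TZVP//B3LYP-D3(BJ)/def2-SVP in the gas phase turned out 1.1 kcal/mol too high, which counts as a hit.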